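In `[N-:8]=[N+:1]=[O:3].CC(=O)OC[CH:7]=[C:5](C)C>>CC(=O)OC[C@@H:7]1[O:3][N:1]=[N:8][C:5]1(C)C`, two methyl groups sit on the alkene carbon C5, while the alkene carbon C7 carries one hydrogen and a methylene group tied to the oxygen of an acetate ester.

As drawn, from left to right, this step is a 1,3-dipolar cycloaddition of nitrous oxide to an alkene.

Nitrous oxide, `[N-:8]=[N+:1]=[O:3]`, is a chain of three atoms: N8 at one end with a formal negative charge, N1 in the middle with a formal positive charge, and O3 at the other end, with a double bond on each side of N1. The other molecule, `CC(=O)OC[CH:7]=[C:5](C)C`, is an acetate ester whose carbon-carbon double bond joins C7 and C5. The product, `CC(=O)OC[C@@H:7]1[O:3][N:1]=[N:8][C:5]1(C)C`, is one molecule with no formal charges, and it holds a ring of five atoms, in the order O3, N1, N8, C5, C7. Two bonds form: O3-C7 and N8-C5. O3-N1 drops to a single bond, and C7-C5 drops to a single bond. In the product, C5 is bonded to N8, C7 and its two methyl carbons. C7 now has four different neighbours, namely O3, C5, the hydrogen and the methylene group, and the product is drawn as one of its two mirror forms.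

The comparison is of electronic energies in the gas phase; the geometries come from B3LYP-D3(BJ)/def2-SVP and stay the same at both levels; each reaction energy is taken between the separate, relaxed molecules of the two sides. At B3LYP-D3(BJ)/def2-SVP this step's reaction energy is -8.1 kcal/mol; at B3LYP-D3(BJ)/def2-TZVP it is -3.8 kcal/mol: a shift of +4.3 kcal/mol. Within the class, over 152 counted steps, the median shift is +4.0 kcal/mol and eight of ten fall between +3.4 kcal/mol and +4.7 kcal/mol; this step is among those counted and lies inside that span. For a further step in this class, the reaction energy at B3LYP-D3(BJ)/def2-TZVP is estimated as the one at B3LYP-D3(BJ)/def2-SVP plus 4.0 kcal/mol, give or take 0.7 kcal/mol (how far that span reaches from its median); such a margin covers the move from one level to the other and says nothing of the error left at the second. For this step the rule yields -8.1 kcal/mol plus 4.0 kcal/mol, that is -4.1 kcal/mol; at B3LYP-D3(BJ)/def2-TZVP the calculation gives -3.8 kcal/mol, 0.3 kcal/mol away, inside the margin. With the geometries unchanged, a better level, ωB97M-V/def2-TZVP, gives this step a reaction energy of -13.2 kcal/mol.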